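`CCC[C:3]#[N+:4][S-:6].CS[CH:8]=[CH2:9]>>CCC[C:3]1=[N:4][S:6][C@H:8](SC)[CH2:9]1`

`CCC[C:3]#[N+:4][S-:6].c1csc([CH:8]=[CH2:9])n1>>CCC[C:3]1=[N:4][S:6][C@@H:8](c2nccs2)[CH2:9]1`

Read from left to right, both reactions drawn here are of one class: each is a 1,3-dipolar cycloaddition of a nitrile sulfide to an alkene.

Both reactions start from the same nitrile sulfide, drawn as a chain of three atoms: C3 is triple-bonded to N4, which carries the plus charge, and N4 is bonded to S6, which carries the minus charge. A propyl group sits on C3. The partner in each case is a terminal alkene with a bare methylene end at C9 and one group on C8. In both reactions two bonds form, C3-C9 and S6-C8, and no bond breaks as drawn. C3-N4 is drawn as a triple bond in the nitrile sulfide and as a double bond in the product, and C9-C8 drops to a single bond. The one change is the group on C8. In the methylthio member the alkene is methyl vinyl sulfide, and C8 holds the sulfur of a methylthio group. In the thiazol-2-yl member the alkene is a vinyl thiazole, and C8 holds a ring carbon of a thiazol-2-yl group. The thiazole ring has five atoms and is attached through the carbon between its sulfur and its nitrogen. Either way, the group sits directly on C8, one end of the new bond S6-C8. Each product is a five-membered ring of one nitrogen, one sulfur and three carbons. In the products, the propyl group stays on C3 and the group that differs stays on C8.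

Both members' barriers are counted from the separated molecules; gaps of 1.0 kcal/mol or less are left uncalled; the kind of energy and the medium stay the same throughout: electronic energy, in the gas phase; the energies at both levels rest on the geometries optimised at B3LYP-D3(BJ)/def2-SVP. At M06-2X/def2-TZVP, the methylthio member has a barrier of 8.0 kcal/mol and the thiazol-2-yl member one of 9.1 kcal/mol; between the two lies a gap of 1.1 kcal/mol, the methylthio member being the lower. At ωB97M-V/def2-TZVP one finds a barrier of 7.3 kcal/mol for the methylthio member and of 7.8 kcal/mol for the thiazol-2-yl member: the two lie 0.5 kcal/mol apart, too close to call. Between M06-2X/def2-TZVP and ωB97M-V/def2-TZVP the two barriers move by -0.7 kcal/mol (the methylthio member) and -1.3 kcal/mol (the thiazol-2-yl member); taken as the thiazol-2-yl member's barrier less the methylthio member's, the gap is +1.1 kcal/mol at M06-2X/def2-TZVP and +0.5 kcal/mol at ωB97M-V/def2-TZVP, a move of 0.6 kcal/mol. Among 1,039 counted pairs that 586 reactions of the class form, by size, the median move is 1.3 kcal/mol for a barrier and 0.3 kcal/mol for a gap, and eight gaps of ten move by 0.5 kcal/mol or less; the order that is called at M06-2X/def2-TZVP, in 696 pairs, stands at ωB97M-V/def2-TZVP in 641, is turned round in none and is too close to call in 55; this pair is one of those counted. Where a further pair of the class comes in, take the gap at M06-2X/def2-TZVP as the estimate of the gap at ωB97M-V/def2-TZVP, usually to within 0.5 kcal/mol; a barrier by itself moves by 1.3 kcal/mol in the median, at least twice as far as a gap (0.3 kcal/mol); what is counted is what the change of level does to a pair's gap, not the error of either level. This pair's gap moves by 0.6 kcal/mol, beyond the allowance of 0.5 kcal/mol; the pair's order, called at M06-2X/def2-TZVP, comes too close to call at ωB97M-V/def2-TZVP.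

How often such an estimate holds was counted on some computed cases of the class; for further cases it may hold less often.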